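The two reactants are `N/[CH:9]=[CH:1]\[CH:8]=[CH2:3]` and `N[CH:6]=O`, and the single product is `N[C:6](=O)[CH:9](N)/[CH:1]=[CH:8]\[CH3:3]`. In the diene, C9 carries an amino group, and C3 is the methylene carbon of the other terminus. In the formamide, C6 bears the carbonyl oxygen, an amino group and H6.

Which bonds must change? C9-C6 forms and C3-H6 forms, while C6-H6 breaks. Within the carbon chain, C9-C1 drops to a single bond, C1-C8 rises to a double bond, and C3-C8 drops to a single bond. The reacting atoms H6, C6, C9, C1, C8 and C3 make up a ring of six atoms at the transition state.

What would one expect from the structures alone? The forecaster reasoned that the amino group feeds electron density to C9, so that C9 should be set up to attack C6, but this premise is mistaken: the amino group makes C1 and C3 the nucleophilic carbons, not C9. The forecaster thought that the carbonyl oxygen and the amide nitrogen would take up the charge arriving at C6. The transfer of H6 was expected to be electronically awkward, since the forecaster judged the bond from C6 to H6 strong and not acidic. It reasoned that C9-C6 should therefore be further along at the saddle point than C6-H6, which would have stretched only slightly. For the barrier, the forecaster argued that a strong bond to hydrogen must break in a cyclic arrangement, and it expected the amino group to ease this somewhat.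

The saddle point and the energies are the RGD1 data set's: electronic energies at B3LYP-D3/TZVP in the gas phase, each side as the set optimised it, each molecule on its own. The set assigned the saddle point to this reaction with a trained classifier and reports no path followed from it at a DFT level. Bond orders (Wiberg, IAO basis) and IAO charges are ours, at B3LYP-D3(BJ)/def2-SVP on the set's geometries.

How long are the three forming and breaking bonds? The optimised saddle point has lengths of 1.32 Å for C3-H6 and 2.39 Å for C9-C6 and 1.47 Å for C6-H6 at the transition state. On the new carbon-carbon contact: the forecast of 1.95 Å for C9-C6 was 0.44 Å too short. The forecast of 1.25 Å for C6-H6 was 0.22 Å too short.

How far has each bond come? By bond order, C3-H6 has made 56% of its change in bond order, and C6-H6 has made 57% of its change in bond order. C6-H6 and C3-H6 are about equally far along at the transition state. Now the carbon-carbon bond against the breaking one. The blind forecast that C9-C6 would be further along than C6-H6 at the transition state does not hold: at the transition state, C9-C6 is less advanced than C6-H6; by the shares of their change, 57% for C6-H6 and 28% for C9-C6. Across all three, on average the three forming and breaking bonds stand at 47% of their change in bond order, and the transition state is central.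

What has become of the carbon chain? The calculation finds a C9-C1 bond order of 1.32 at the transition state, a C1-C8 bond order of 1.53 and a C3-C8 bond order of 1.28.

How high is the climb? The energies show a barrier above the separate reactants that comes to 39.2 kcal/mol. As to its height, the blind forecast of 32.0 kcal/mol for the barrier was 7.2 kcal/mol too low.

How do the two sides compare? The product stands at a -16.7 kcal/mol reaction energy. For the way back there is a 55.9 kcal/mol reverse barrier above the product.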